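Look first at what is drawn. Here is the amino member, `N[C:4](N)=[C:5](N)C[C:2](=O)[OH:6]>>N[C:4](N)([OH:6])[C:5]1(N)C[C:2]1=O`, and here the methyl member, `C[C:5](C[C:2](=O)[OH:6])=[C:4](N)N>>C[C@:5]1([C:4](N)(N)[OH:6])C[C:2]1=O`. In both, C4 carries two amino groups and is doubly bonded to C5. One methylene group links C5 to the acid carbon C2, which holds the hydroxyl oxygen O6. Which bonds must change? C2-C5 forms and closes a three-membered ring. C4-O6 forms. C2-O6 breaks. The reacting atoms make a ring of four. Where does the varied group sit? Directly on C5, an atom that receives a new bond.

What would you expect from the structures alone? The forecaster reasoned that C5 acts as the attacking carbon, pushed by the two amino groups on C4. It thought a methyl group on C5 would leave that push undisturbed. An amino group on C5 was expected to send its lone pair toward C4, and the forecaster argued that this would compete with the amines there and stabilize the starting alkene. That conjugation should be lost as C5 takes up its new bond. The forecaster held that the nitrogen would also pull density away from the attacking carbon. The methyl compound was expected to have the easier climb.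

Now we need energies, and a convention: energies are given in electronic energy at ωB97M-V/def2-TZVP//B3LYP-D3(BJ)/def2-SVP in the gas phase, unless something else is named, and a barrier is counted from the minimum at the reactant end of the path. On the direction of the effect, the blind forecast that the methyl member would have the lower barrier holds: the barrier in electronic energy above the minimum at the reactant end of the path at ωB97M-V/def2-TZVP//B3LYP-D3(BJ)/def2-SVP in the gas phase for the methyl member, 66.8 kcal/mol, is lower than that for the amino member, 68.1 kcal/mol. The calculation then tells you that the barrier in electronic energy above the minimum at the reactant end of the path at ωB97M-V/def2-TZVP//B3LYP-D3(BJ)/def2-SVP in the gas phase of the amino member lies 1.3 kcal/mol above that of the methyl member. On the size of it, the blind forecast of 3.0 kcal/mol for the gap by which the methyl member would lie below the other, both barriers taken in electronic energy above the minimum at the reactant end of the path at ωB97M-V/def2-TZVP//B3LYP-D3(BJ)/def2-SVP in the gas phase, came out 1.7 kcal/mol too large, which counts as a hit.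

Next, the two transition states, with one more convention: bond orders are Wiberg bond orders in the IAO basis and charges are IAO charges, at B3LYP-D3(BJ)/def2-SVP. The group stands on C5. C2-C5 is the bond to ask about. In the calculation, at the transition state of the amino member, C4-O6 is less advanced than C2-C5, and at the transition state of the amino member, C2-O6 is less advanced than C2-C5. Turn to the other compound: C2-C5 is further along than C4-O6 at the transition state of the methyl member, and at the transition state of the methyl member, C2-O6 is less advanced than C2-C5. Set side by side, the two members are about the same in the share of its change in bond order that C2-C5 has made, the share of its change in bond order that C4-O6 has made, the share of its change in bond order that C2-O6 has made, the charge on C2 and the charge on O6, all at the transition state. What about the charge on the substituted carbon itself? The calculation finds that the charge on C5 at the transition state of the methyl member, -0.09 e, is more negative than that at the transition state of the amino member, 0.00 e. Its neighbour shows a charge of 0.39 e on C4 at the transition state of the methyl member, against a charge of 0.37 e on C4 at the transition state of the amino member. As for the place on the path, the transition state is late in both members. And where does the step end? According to the calculation, the reaction energy in electronic energy between the minima at the two ends of the path at ωB97M-V/def2-TZVP//B3LYP-D3(BJ)/def2-SVP in the gas phase for the methyl member, 39.7 kcal/mol, and that for the amino member, 38.8 kcal/mol, are about the same.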